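The question: which bonds change in `COC(=O)[C:6](C#N)=[N+:1]=[N-:5].C/[N:7]=[CH:9]/CC(F)F>>COC(=O)[C@:6]1(C#N)[N:1]=[N:5][N:7](C)[C@@H:9]1CC(F)F`, what barrier does this step have in two kinds of calculation, and what is to be allowed for on a next step of its class?

In `COC(=O)[C:6](C#N)=[N+:1]=[N-:5]` the carbon C6 carries a methyl ester group and a cyano group and no hydrogen. It is doubly bonded to N1, which is doubly bonded in turn to the terminal nitrogen N5; N1 bears a formal positive charge and N5 a formal negative charge. In `C/[N:7]=[CH:9]/CC(F)F` the double bond joins N7, which carries a methyl group, to C9, which carries one hydrogen and a difluoroethyl chain: a methylene carbon joined to a carbon with two fluorine atoms and one hydrogen.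

As drawn, from left to right, this step is a 1,3-dipolar cycloaddition of a diazo compound to an imine.

Two bonds form. The new bond C6-C9 joins the carbon of the diazo unit to the carbon of the imine, and the new bond N5-N7 joins the terminal nitrogen of the diazo unit to the imine nitrogen. C6-N1 drops to a single bond, and C9-N7 drops to a single bond. N1-N5 is drawn as a double bond on both sides of the arrow.

The product `COC(=O)[C@:6]1(C#N)[N:1]=[N:5][N:7](C)[C@@H:9]1CC(F)F` holds a new five-membered ring of C6, N1, N5, N7 and C9. N1 and N5 carry no formal charge in it. C6 now bears the ester group, the cyano group and single bonds to N1 and C9. C9 now bears its hydrogen, the difluoroethyl chain and single bonds to C6 and N7, and N7 bears its methyl group and single bonds to N5 and C9. C6 and C9 are drawn as stereocentres.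

Barriers from the separated molecules, in electronic energy, in the gas phase, on geometries optimised at B3LYP-D3(BJ)/def2-SVP. This step's barrier is 26.9 kcal/mol at M06-2X/def2-TZVP and 24.6 kcal/mol at ωB97M-V/def2-TZVP: it moves by -2.3 kcal/mol. Over 61 steps of the class, computed alike, that change has a median of -1.8 kcal/mol; its middle eight tenths run from -2.4 kcal/mol to -0.9 kcal/mol: this step lies inside that span. The barrier at M06-2X/def2-TZVP with the class's median added came within 0.9 kcal/mol of the barrier at ωB97M-V/def2-TZVP in eight of ten or more of these steps: allow for as much on a next step of the class. For this step too the sum came within the allowance: 25.1 kcal/mol, 0.5 kcal/mol from its barrier at ωB97M-V/def2-TZVP; with nothing added the two barriers lie 2.3 kcal/mol apart; this step is itself among the 61 steps counted.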